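`N#CC[C:9](CCC/[CH:2]=[CH:7]/[CH:8]=[CH2:1])=[CH2:6]`

C9 carries a cyanomethyl group and the three-carbon tether, and its double bond runs to the bare methylene C6. The tether's other end sits on C2, which bears one hydrogen and starts the diene C2, C7, C8, C1, a chain that stops in the methylene C1. The cyano group stands one carbon away from C9 and stays out of the bond changes.

The step as drawn: `N#CC[C:9](CCC/[CH:2]=[CH:7]/[CH:8]=[CH2:1])=[CH2:6]>>N#CC[C@:9]12CCC[C@H:2]1[CH:7]=[CH:8][CH2:1][CH2:6]2`.

The step drawn here, read from left to right, is an intramolecular Diels-Alder reaction.

Bonds to track: C1-C6 forms and C2-C9 forms. C8-C7 rises to a double bond. C1-C8 drops to a single bond, C7-C2 drops to a single bond and C6-C9 drops to a single bond. The product carries a five-membered ring fused to a six-membered ring. At the saddle point the ring fusion is cis.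

The forecaster reasoned that neither partner was electronically activated. It reasoned that a methylene insulated the cyano group from the pi system. The forecaster expected intramolecularity to lower the barrier somewhat. It expected the coiling of the tether and the quaternary centre at C9 to raise it. The forecaster reasoned that trading two pi bonds for two sigma bonds should release energy. It expected the fused five-membered ring and the quaternary carbon to offset part of that.

Now the height of the climb. Here the level is ωB97M-V/def2-TZVP//B3LYP-D3(BJ)/def2-SVP in the gas phase, energies are told in electronic energy and a barrier is measured from the reactant at its lowest located minimum, save where something else is named. The calculation puts the saddle point at a barrier of 28.7 kcal/mol at ωB97M-V/def2-TZVP//B3LYP-D3(BJ)/def2-SVP in the gas phase, in electronic energy, above the reactant at its lowest located minimum. The blind forecast of 28.0 kcal/mol for the barrier in electronic energy above the reactant at its lowest located minimum at ωB97M-V/def2-TZVP//B3LYP-D3(BJ)/def2-SVP in the gas phase turned out 0.7 kcal/mol too low, which counts as a hit.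

Same geometries, other levels: on the geometries optimised at B3LYP-D3(BJ)/def2-SVP, the saddle point's and those of the minima on both sides, the barrier in electronic energy above the reactant at its lowest located minimum in the gas phase comes to 23.5 kcal/mol at B3LYP-D3(BJ)/def2-SVP, 25.3 kcal/mol at M06-2X/6-31G(d), 28.7 kcal/mol at ωB97X-D/6-311+G(d,p), 27.1 kcal/mol at ωB97X-D/def2-SVP and 28.7 kcal/mol at ωB97M-V/def2-TZVP.

Shift by shift, in electronic energy in the gas phase, the change from B3LYP-D3(BJ)/def2-SVP to M06-2X/6-31G(d)//B3LYP-D3(BJ)/def2-SVP raises the barrier, counted from the reactant at its lowest located minimum, by 1.8 kcal/mol. Next, in electronic energy in the gas phase, the change from B3LYP-D3(BJ)/def2-SVP to ωB97X-D/def2-SVP//B3LYP-D3(BJ)/def2-SVP raises the barrier, counted from the reactant at its lowest located minimum, by 3.6 kcal/mol. And for the remaining one, in electronic energy in the gas phase, the change from B3LYP-D3(BJ)/def2-SVP to ωB97X-D/6-311+G(d,p)//B3LYP-D3(BJ)/def2-SVP raises the barrier, counted from the reactant at its lowest located minimum, by 5.2 kcal/mol.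

Now where the step leads. The calculation has a reaction energy of -38.9 kcal/mol at ωB97M-V/def2-TZVP//B3LYP-D3(BJ)/def2-SVP in the gas phase, in electronic energy, between the reactant and the product, each at its lowest located minimum. The blind forecast of -36.0 kcal/mol for the reaction energy in electronic energy between the reactant and the product, each at its lowest located minimum at ωB97M-V/def2-TZVP//B3LYP-D3(BJ)/def2-SVP in the gas phase turned out 2.9 kcal/mol too high. The path itself shows a reaction energy of -41.8 kcal/mol at ωB97M-V/def2-TZVP//B3LYP-D3(BJ)/def2-SVP in the gas phase, in electronic energy, between the minima at the two ends of the path. The same two minima give a reaction energy of -38.2 kcal/mol at B3LYP-D3(BJ)/def2-SVP in the gas phase, in electronic energy, between the minima at the two ends of the path.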